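`C/[N+:9]([CH2-:8])=[CH:5]/C#N.N#CC[N:2]=[CH2:7]`

One group separates these two reactions: the substituent on C5 of the dipole is a cyano group in one member and an isopropyl group in the other. The cyano member runs as `C/[N+:9]([CH2-:8])=[CH:5]/C#N.N#CC[N:2]=[CH2:7]>>C[N:9]1[CH2:8][N:2](CC#N)[CH2:7][C@@H:5]1C#N`, and the isopropyl member runs as `CC(C)/[CH:5]=[N+:9](/C)[CH2-:8].N#CC[N:2]=[CH2:7]>>CC(C)[C@@H:5]1[N:9](C)[CH2:8][N:2](CC#N)[CH2:7]1`. Everything else is shared. The dipole has C5 and C8 as its two ends and N9, bearing a methyl group, as its middle atom, and the partner is the same imine, with C7 doubly bonded to N2 and a cyanomethyl group on N2. C5-C7 forms and C8-N2 forms, and each product holds a five-membered ring of C5, N9, C8, N2 and C7. The varied group sits directly on C5, an atom that gains a bond, while N9 stands between C5 and C8, the atom that gains the other new bond.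

What does exchanging the cyano group for the isopropyl group do to the barrier? Does the bond at C5 respond, the bond at C8, or both? And where does each reaction end?

The level is ωB97M-V/def2-TZVP//B3LYP-D3(BJ)/def2-SVP in the gas phase, the energies are given in electronic energy and a barrier is counted from the separated molecules, unless something else is named. Each member's transition state is the endo one; the exo paths are not compared here. For this exchange, from the cyano member to the isopropyl member the barrier in electronic energy above the separated molecules at ωB97M-V/def2-TZVP//B3LYP-D3(BJ)/def2-SVP in the gas phase goes down by 4.5 kcal/mol, from 0.8 kcal/mol to -3.7 kcal/mol.

The transition states come next, and the inquiry opens at the atom that carries the group. The bond to inspect is C5-C7, where the new carbon-carbon link reaches the substituted carbon. In the optimised structures, C5-C7 at the transition state of the cyano member, 2.32 Å, is longer than that bond at the transition state of the isopropyl member, 2.25 Å. Bond orders are Wiberg bond orders in the IAO basis, at B3LYP-D3(BJ)/def2-SVP. Bond order offers a second view of C5-C7: the share of its change made by the saddle point. For this share, the share of its change in bond order that C5-C7 has made at the transition state of the cyano member, 33%, and that at the transition state of the isopropyl member, 32%, are about the same.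

The inquiry then moves across N9 to C8, the dipole's other end, and to C8-N2, the bond that this end forms with the imine nitrogen. At this second bond, C8-N2 at the transition state of the cyano member, 2.18 Å, is shorter than that bond at the transition state of the isopropyl member, 2.52 Å. In terms of progress, the share of its change in bond order that C8-N2 has made at the transition state of the isopropyl member, 19%, is smaller than that at the transition state of the cyano member, 30%. Within one member the two new bonds can also be set beside each other: at the transition state of the cyano member, C5-C7 and C8-N2 are about equally far along. As for the place of the saddle point along the path, the transition state is early in both members.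

On the way to the product, C7-N2 drops to a single bond, as does C5-N9. Where does each reaction end relative to its separated molecules? The reaction energy in electronic energy between the separate, relaxed molecules of the two sides at ωB97M-V/def2-TZVP//B3LYP-D3(BJ)/def2-SVP in the gas phase for the cyano member, -54.3 kcal/mol, is higher than that for the isopropyl member, -65.6 kcal/mol. A second pair of barrier values stands beside the pair already given: the barrier in electronic energy above the separated molecules at B3LYP-D3(BJ)/def2-SVP in the gas phase for the isopropyl member, -7.9 kcal/mol, is lower than that for the cyano member, -2.9 kcal/mol.

Does the C5-C7 distance at the transition state go along with the barrier here?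

In this pair the lower barrier in electronic energy above the separated molecules at ωB97M-V/def2-TZVP//B3LYP-D3(BJ)/def2-SVP in the gas phase goes with the shorter C5-C7 distance at the transition state.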